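The case starts at the reactant end of the path, with two separate molecules and no bond yet between them. The reaction as drawn, with labels on the reacting atoms, is `N#Cc1cccc([C:4]#[N+:5][CH2-:7])c1.COC(=O)[C:6]#[N:1]>>COC(=O)[C:6]1=[N:1][CH2:7][N:5]=[C:4]1c1cccc(C#N)c1`. The step drawn here, read from left to right, is a 1,3-dipolar cycloaddition of a nitrile ylide to a cyano group.

In the first molecule a benzene ring carries a cyano group and, meta to it, a chain of three atoms. C4 is bonded to the ring and joined to N5 by a triple bond. N5 bears a formal positive charge, and C7, the methylene end of the chain, a formal negative charge. In the second molecule C6 is bonded to the carbonyl carbon of a methyl ester group and joined to N1 by a triple bond.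

Two bonds form as drawn: C4-C6 links the ring-bearing end of the chain to the ester-bearing carbon, and C7-N1 links the methylene end to the nitrogen. The C6-N1 and C4-N5 bonds are each drawn triple on the left and double on the right. The product holds a five-membered ring of three carbon and two nitrogen atoms: one carbon bears the ester group, its neighbour bears the benzene ring, and a methylene group stands between the two nitrogen atoms. The cyano group on the benzene ring is drawn alike on both sides.

The drawings leave open where the transition state lies and how the two new bonds share the path, and for these the discussion turns to the calculation. By bond order is meant the Wiberg bond order in the IAO basis. What follows is electronic energy at B3LYP-D3(BJ)/def2-SVP in the gas phase, with each barrier counted from the complex of the two partners, wherever nothing else is named.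

Where on the path does the transition state lie? 37% of the stretch of the path in which the bonds change lies before the transition state. The atoms to read are C4, C6, C7 and N1. 37% of the way along the stretch of the path in which the bonds change, the electronic energy at B3LYP-D3(BJ)/def2-SVP in the gas phase lies 6.5 kcal/mol above the complex of the two partners; C4-C6 measures 2.26 Å (bond order 0.25), C7-N1 measures 2.35 Å (0.23). The climb comes out as a barrier of 6.5 kcal/mol at B3LYP-D3(BJ)/def2-SVP in the gas phase, in electronic energy, above the complex of the two partners. Beside it stands a barrier of 7.6 kcal/mol at ωB97M-V/def2-TZVP//B3LYP-D3(BJ)/def2-SVP in the gas phase, in electronic energy, above the complex of the two partners.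

Is this transition state early or late? Early or late is judged here by the bond orders: on average the two forming bonds have come 22% of their way at the transition state (early under 40%, late over 60%), which makes it early; the place on the way, in per cent of the stretch, is a second measure.

Do C4-C6 and C7-N1 change together, or one after the other? Along the path C4-C6 and C7-N1 change together. Where on the stretch is each of them half changed? C4-C6 is half changed at 59% of the stretch of the path in which the bonds change, and C7-N1 is half changed at 59% of that stretch.

The bonds to read again are C4-C6 and C7-N1. 98% of the way along the stretch of the path in which the bonds change, the electronic energy at B3LYP-D3(BJ)/def2-SVP in the gas phase lies 45.5 kcal/mol below the complex of the two partners; C4-C6 measures 1.60 Å (bond order 0.96), C7-N1 measures 1.52 Å (0.97). At 98% of that stretch the path is not yet at its end: the energy there lies 10.5 kcal/mol above the minimum at the product end of the path. The calculation gives a reaction energy of -56.0 kcal/mol at B3LYP-D3(BJ)/def2-SVP in the gas phase, in electronic energy, between the minima at the two ends of the path.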